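The drawing comes first: `O=C[C:8](C=O)=[S+:6][O-:1].CS[CH:9]=[CH2:7]>>CS[C@H:9]1[O:1][S:6][C:8](C=O)(C=O)[CH2:7]1`. C8 carries two formyl groups and is doubly bonded to S6, and S6 bears O1, with a formal positive charge on S6 and a formal negative charge on O1. The alkene has a methylthio group on C9, and C7 is a methylene end. What has to change? Two bonds form, C8-C7 and O1-C9, and a five-membered ring closes. C8-S6 drops to a single bond and C7-C9 drops to a single bond. As drawn, from left to right, this step is a 1,3-dipolar cycloaddition of a sulfine (a thiocarbonyl oxide) to an alkene.

Where do the structures behind the energies come from? The saddle point, an exo one with the reacting atoms in a ring of five atoms, and the minima on both sides were optimised at B3LYP-D3(BJ)/def2-SVP; every other level named below is a single point on those structures. Two questions stay open. How high is the barrier, and how far does that figure differ from one level to the next?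

What follows is electronic energy at B3LYP-D3(BJ)/def2-SVP in the gas phase, with each barrier counted from the separated molecules, wherever nothing else is named. Start with the level of the optimisation, where the calculation gives a barrier of 3.1 kcal/mol at B3LYP-D3(BJ)/def2-SVP in the gas phase, in electronic energy, above the separated molecules. For the whole step, the same structures carry a reaction energy of -44.0 kcal/mol at B3LYP-D3(BJ)/def2-SVP in the gas phase, in electronic energy, between the separate, relaxed molecules of the two sides.

What does a second functional on the same basis set give? On the same geometries it comes to a barrier of 2.4 kcal/mol at PBE0-D3(BJ)/def2-SVP//B3LYP-D3(BJ)/def2-SVP in the gas phase, in electronic energy, above the separated molecules, beside a reaction energy of -51.9 kcal/mol at PBE0-D3(BJ)/def2-SVP//B3LYP-D3(BJ)/def2-SVP in the gas phase, in electronic energy, between the separate, relaxed molecules of the two sides. Set against B3LYP-D3(BJ)/def2-SVP, PBE0-D3(BJ)/def2-SVP//B3LYP-D3(BJ)/def2-SVP moves the barrier, counted from the separated molecules, by 0.7 kcal/mol: the two values count as about the same; both barriers are in electronic energy in the gas phase.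

Next comes a third functional, taken with two basis sets. With the first of them the calculation yields a barrier of 7.0 kcal/mol at M06-2X/6-31G(d)//B3LYP-D3(BJ)/def2-SVP in the gas phase, in electronic energy, above the separated molecules, along with a reaction energy of -51.6 kcal/mol at M06-2X/6-31G(d)//B3LYP-D3(BJ)/def2-SVP in the gas phase, in electronic energy, between the separate, relaxed molecules of the two sides. Set against B3LYP-D3(BJ)/def2-SVP, M06-2X/6-31G(d)//B3LYP-D3(BJ)/def2-SVP raises the barrier, counted from the separated molecules, by 3.9 kcal/mol; both barriers are in electronic energy in the gas phase. The second basis set brings a barrier of 6.3 kcal/mol at M06-2X/6-311+G(d,p)//B3LYP-D3(BJ)/def2-SVP in the gas phase, in electronic energy, above the separated molecules, beside a reaction energy of -49.7 kcal/mol at M06-2X/6-311+G(d,p)//B3LYP-D3(BJ)/def2-SVP in the gas phase, in electronic energy, between the separate, relaxed molecules of the two sides. Set against B3LYP-D3(BJ)/def2-SVP, M06-2X/6-311+G(d,p)//B3LYP-D3(BJ)/def2-SVP raises the barrier, counted from the separated molecules, by 3.2 kcal/mol; both barriers are in electronic energy in the gas phase.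

What remains to be checked? A fourth functional, again with two basis sets, one of them the basis set of the optimisation. On that basis set and on the same geometries the calculation shows a barrier of 9.3 kcal/mol at ωB97X-D/def2-SVP//B3LYP-D3(BJ)/def2-SVP in the gas phase, in electronic energy, above the separated molecules, along with a reaction energy of -49.1 kcal/mol at ωB97X-D/def2-SVP//B3LYP-D3(BJ)/def2-SVP in the gas phase, in electronic energy, between the separate, relaxed molecules of the two sides. Set against B3LYP-D3(BJ)/def2-SVP, ωB97X-D/def2-SVP//B3LYP-D3(BJ)/def2-SVP raises the barrier, counted from the separated molecules, by 6.2 kcal/mol; both barriers are in electronic energy in the gas phase. The other basis set gives a barrier of 9.5 kcal/mol at ωB97X-D/6-311+G(d,p)//B3LYP-D3(BJ)/def2-SVP in the gas phase, in electronic energy, above the separated molecules, beside a reaction energy of -44.3 kcal/mol at ωB97X-D/6-311+G(d,p)//B3LYP-D3(BJ)/def2-SVP in the gas phase, in electronic energy, between the separate, relaxed molecules of the two sides. Set against B3LYP-D3(BJ)/def2-SVP, ωB97X-D/6-311+G(d,p)//B3LYP-D3(BJ)/def2-SVP raises the barrier, counted from the separated molecules, by 6.4 kcal/mol; both barriers are in electronic energy in the gas phase. Outside that comparison, for steps of this kind the more reliable ωB97M-V/def2-TZVP puts the reaction energy about 7 kcal/mol higher than ωB97X-D/6-311+G(d,p) does, which would make it about -37 kcal/mol for this step. ωB97M-V/def2-TZVP also gives this step a barrier of 13.9 kcal/mol.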